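Read from the structures, the step is `C[N+:8](C)([CH2:5][CH3:6])[CH-:7]c1ccoc1>>[CH2:6]=[CH2:5].C[N:8](C)[CH2:7]c1ccoc1`. The step drawn here, read from left to right, is an alpha',beta elimination of a free ammonium ylide over five centres, the ylide carbon taking the beta hydrogen, giving an alkene and a tertiary amine.

Which groups sit at the reacting atoms? N8 carries the formal positive charge and two methyl groups, beside its bonds to C5 and C7. C7, its neighbour, carries the formal negative charge, one hydrogen and a furan ring, joined through a ring carbon that has no bond to the ring oxygen. C5 is the methylene end of the ethyl group on N8, and C6 is the methyl end of that group, with H6 among its three hydrogens.

What stands on each side? The left side is one molecule, `[CH3:6][CH2:5][N+:8](C)(C)[CH-:7]c1ccoc1`, an ammonium ylide with its two opposite formal charges on neighbouring atoms. The right side is two molecules: the alkene `[CH2:6]=[CH2:5]`, made up of C6 and C5, and the tertiary amine `C[N:8](C)[CH2:7]c1ccoc1`, in which N8 and C7 bear no formal charge.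

Which bonds are new, and which are gone? H6-C7 is a new bond, and C7 carries two hydrogens on the product side. H6-C6 is lost. C5-N8 breaks, leaving C5 and C6 as a molecule of their own. C6-C5 rises to a double bond, with two hydrogens on each of its carbons.

A reaction energy here is the product side's energy less the reactant side's, taken between the separate, relaxed molecules of the two sides; the geometries, the harmonic frequencies and the energies all come from one level, B3LYP-D3(BJ)/def2-SVP in the gas phase; the class is one in which one molecule becomes two; each species counts as an ideal gas at 1 atm, 298.15 K. For this step the calculation gives a reaction energy of -29.1 kcal/mol in electronic energy and of -43.9 kcal/mol in free energy: its correction is -14.8 kcal/mol. By itself the entropy term is -12.3 kcal/mol: each of the two products has translation and rotation of its own, where the one reactant had a single share; beside the entropy term stands -2.5 kcal/mol of zero-point energy and thermal enthalpy. Over 8,144 computed steps of every class in which one molecule becomes two (up to 24 non-hydrogen atoms), the median of the corrections is -15.1 kcal/mol and four in five fall between -17.1 kcal/mol and -13.3 kcal/mol; a step of an unknown class can go by this: take 15.1 kcal/mol off its electronic reaction energy, give or take 2.0 kcal/mol. That margin comes from the steps counted, most of which lose a small molecule, and does not hold for every class: many steps that split a molecule take off about 18 kcal/mol. -14.8 kcal/mol is the median correction of 34 counted steps of this one class; four in five of them lie from -15.4 kcal/mol to -14.6 kcal/mol; the step told here stands inside that range. The reaction energy in free energy of a further step of this class is estimated by its electronic reaction energy less 14.8 kcal/mol, the margin being 0.6 kcal/mol (how far that range reaches from its median); both margins are on the correction between the two kinds of energy, neither on the level's own error. For this step the coarser estimate is -44.2 kcal/mol, the computed value -43.9 kcal/mol: 0.3 kcal/mol away, inside the coarser rule's margin of 2.0 kcal/mol. The class's rule on this step: -29.1 kcal/mol less 14.8 kcal/mol gives -43.9 kcal/mol, which is the computed value to the tenth; the nearer estimate is the class's.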